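Student: A ring has to form between these two molecules, but which end of one joins which end of the other?

Tutor: Which alkene carbon ends up bonded to nitrogen, the one carrying the two methyl groups or the one carrying the oxygen? Let us begin with the drawings and take one atom at a time. The small molecule is `[CH:8]#[N+:3][NH-:7]`. Its chain runs from C8, a carbon with one hydrogen, through N3, which has a formal positive charge, to N7, which has one hydrogen and a formal negative charge. The alkene is `COC(=O)O[CH:2]=[C:5](C)C`. Its double bond is C2-C5. C2 carries one hydrogen and the oxygen of the carbonate group, and C5 carries the two methyl groups.

Each end of the chain must find one end of the double bond, and that leaves exactly two pairings. Here is the one called the methyl-bearing carbon at nitrogen path: `[CH:8]#[N+:3][NH-:7].COC(=O)O[CH:2]=[C:5](C)C>>COC(=O)O[C@@H:2]1[CH:8]=[N:3][NH:7][C:5]1(C)C`. On this path C8-C2 and N7-C5 form, and the product is `COC(=O)O[C@@H:2]1[CH:8]=[N:3][NH:7][C:5]1(C)C`. Walk round its ring: from C2 to C8, then along the double bond to N3, then to N7, then to C5, and back to C2. The other pairing is called the methyl-bearing carbon at carbon path: `[CH:8]#[N+:3][NH-:7].COC(=O)O[CH:2]=[C:5](C)C>>COC(=O)O[C@@H:2]1[NH:7][N:3]=[CH:8][C:5]1(C)C`. Here C8-C5 and N7-C2 form, and the product is `COC(=O)O[C@@H:2]1[NH:7][N:3]=[CH:8][C:5]1(C)C`. Its ring runs from C2 to N7, then to N3, along the double bond to C8, then to C5, and back to C2. Both drawn products have a ring of five atoms, and in both C2-C5 drops to a single bond.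

Three things are open now. How far along is each path at its transition state, where the reacting atoms form a ring of five atoms? How high is each barrier? And what, if anything, tells the two transition states apart?

Take the first question, and first a word on terms: by bond order is meant the Wiberg bond order in the IAO basis, by charge the IAO charge, at B3LYP-D3(BJ)/def2-SVP. In the calculation, the transition state is early in both paths.

Now the heights. The level is ωB97M-V/def2-TZVP//B3LYP-D3(BJ)/def2-SVP in the gas phase, the energies are given in electronic energy and a barrier is counted from the separated molecules, unless something else is named. With the two paths side by side, going from the methyl-bearing carbon at nitrogen path to the methyl-bearing carbon at carbon path raises the barrier in electronic energy above the separated molecules at ωB97M-V/def2-TZVP//B3LYP-D3(BJ)/def2-SVP in the gas phase by 1.9 kcal/mol, from 9.6 kcal/mol to 11.5 kcal/mol. For the fork you asked about, the methyl-bearing carbon at nitrogen path is favoured over the methyl-bearing carbon at carbon path, of the paths computed.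

Next, the transition states themselves. Set against each other, the two paths are about the same in the mean share of their change in bond order that the two forming bonds have made, the charge on C8, the charge on N7 and the synchronicity, all at the transition state. The two alkene carbons remain to be looked at, each with its own partner atom on the chain. One transition state carries 0.01 e on C2 at the transition state of the methyl-bearing carbon at nitrogen path and 0.03 e on C5. The other carries 0.00 e on C5 at the transition state of the methyl-bearing carbon at carbon path and 0.03 e on C2.

What about the two ring products, measured against the starting molecules? For these, the reaction energy in electronic energy between the separate, relaxed molecules of the two sides at ωB97M-V/def2-TZVP//B3LYP-D3(BJ)/def2-SVP in the gas phase on the methyl-bearing carbon at nitrogen path, -67.4 kcal/mol, is higher than that on the methyl-bearing carbon at carbon path, -71.8 kcal/mol.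

One more pair of barriers is worth setting beside the ones you have already seen: the barrier in electronic energy above the separated molecules at B3LYP-D3(BJ)/def2-SVP in the gas phase on the methyl-bearing carbon at carbon path, 7.8 kcal/mol, is higher than that on the methyl-bearing carbon at nitrogen path, 6.2 kcal/mol.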